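What strikes the eye in `C[O:9][CH2:3][C:5](C)(N)[CH3:1]>>C[O:9][C@:5](C)(N)[CH2:3][CH3:1]` is an exchange between two neighbouring carbons, C3 and C5. The forecaster thought of a double shift in which C1 would move from C5 to C3 and O9 would move from C3 to C5. As drawn, C1 is a methyl carbon on C5, and O9 is the oxygen of a methoxy group on C3. C5 also carries an amino group and a second methyl group. Two bonds must form, C3-C1 and C5-O9, and two must break, C5-C1 and C3-O9. C3 and C5 stay joined on both sides of the arrow. The forecaster pictured a tight bridged arrangement in which C1 and O9 would each be partly bonded to both carbons.

How costly should such an exchange be? The forecaster reasoned that two strong sigma bonds would have to be weakened at once. It argued that the migrating methyl would have no orbital beyond its sigma bond to support the bridged geometry. It also reasoned that a four-centre array of this kind would be costly in itself. Some help might come from the amino group, which could donate into C5 as the methyl departed and the oxygen arrived. The forecaster weighed this cost against that help and expected a barrier somewhat below those of unassisted cases.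

What should the transition state look like? The forecaster judged that the same balance would argue for a transition state neither clearly early nor late. It expected a central structure. It pictured O9 roughly equidistant from C3 and C5, with each partial carbon-oxygen bond stretched beyond a normal single bond. Both contacts should still be strong bonding contacts.

How high is the climb, then? Energies need a footing: unless something else is named, an energy here is an electronic energy at B3LYP-D3(BJ)/def2-SVP in the gas phase, and a barrier is counted from the minimum at the reactant end of the path. For the balance between the two ends, the calculation assigns the step a reaction energy in electronic energy between the minima at the two ends of the path at B3LYP-D3(BJ)/def2-SVP in the gas phase that comes to -6.6 kcal/mol. The climb between those ends comes out as a barrier in electronic energy above the minimum at the reactant end of the path at B3LYP-D3(BJ)/def2-SVP in the gas phase that comes to 85.0 kcal/mol. The blind forecast of 58.0 kcal/mol for the barrier in electronic energy above the minimum at the reactant end of the path at B3LYP-D3(BJ)/def2-SVP in the gas phase was 27.0 kcal/mol too low.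

Where does the oxygen stand at the saddle point? This structure is a true saddle point, with a single imaginary frequency of 811i cm-1. For the new bond to oxygen, the path offers C5-O9 measuring 1.45 Å at the product end of the path and C5-O9 measuring 2.42 Å at the transition state. The forecast of 2.05 Å for C5-O9 was 0.37 Å too short. The old bond to oxygen appears with C3-O9 measuring 1.40 Å at the reactant end of the path and C3-O9 measuring 1.96 Å at the transition state. The forecast of 2.05 Å for C3-O9 was 0.09 Å too long, which counts as a hit.

And the methyl carbon? The ring of four reacting atoms holds it with C3-C1 measuring 2.04 Å and C5-C1 measuring 2.24 Å.

Which bonds carry the motion over the saddle point? In the imaginary mode, C3-C1 makes up 45% of the stretching of the four forming and breaking bonds in the imaginary mode, and C3-O9 makes up 44% of the stretching of the four forming and breaking bonds in the imaginary mode. The two remaining contacts stand apart from these: C5-C1 makes up 8% of the stretching of the four forming and breaking bonds in the imaginary mode, and C5-O9 makes up 3% of the stretching of the four forming and breaking bonds in the imaginary mode.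

How far has each bond come, and where does that place the transition state? A word on the scale: bond orders are Wiberg bond orders in the IAO basis and charges are IAO charges. The oxygen's charge appears as O9 with a charge of -0.38 e at the reactant end of the path and O9 with a charge of -0.64 e at the transition state. For the two new bonds, the bond order of C3-C1 at the transition state, 0.45, is larger than that of C5-O9, 0.08. For the two old bonds, the bond order of C5-C1 at the transition state, 0.26, is smaller than that of C3-O9, 0.33. On the scale of progress, C5-C1 stands at 74% of its change in bond order at the transition state, and C3-O9 stands at 68% of its change in bond order. Among the new bonds, C3-C1 stands at 43% of its change in bond order, and C5-O9 stands at 5% of its change in bond order. Across the whole ring, the four forming and breaking bonds have made 48% of their change in bond order on average. The blind forecast that the transition state would be central holds: this is a central transition state.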